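`[CuH:1]<-1(<-[P](C)(C)C)(<-[CH:4](CSc2nnc(NC(Nc3c(C(F)(F)F)cc(Br)cc3)=S)s2)=[CH2:2]1)<-[P](C)(C)C`

Begin with the organic partner, an alkene held side-on on copper through C2 and C4. C2 is the end carbon of that alkene and holds only hydrogens. C4 holds one hydrogen and a side chain, which ends in an aryl thiourea whose benzene ring bears bromine and a trifluoromethyl group. Partway along that chain you pass a sulfur link and an aromatic ring containing nitrogen and sulfur. Here is the step you are going to follow: `[CuH:1]<-1(<-[P](C)(C)C)(<-[CH:4](CSc2nnc(NC(Nc3c(C(F)(F)F)cc(Br)cc3)=S)s2)=[CH2:2]1)<-[P](C)(C)C>>[Cu:1](<-[P](C)(C)C)(<-[P](C)(C)C)[CH2:2][CH2:4]CSc1nnc(NC(Nc2ccc(Br)cc2C(F)(F)F)=S)s1`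

What kind of step is this? The step is the shift of a hydride from copper to the inner carbon of a bound alkene. What sits on the metal? At the start Cu1 bears two trimethylphosphine ligands, alongside the hydride H1 and the alkene. Which atoms take part? In the drawing C4-H1 forms, and Cu1-H1 and Cu1-C4 break. Now read the other side of the drawing. Cu1 keeps its phosphorus ligands and holds C2, and the alkene has become an alkyl group on the metal. C4 is now a saturated carbon carrying the former H1, and the side chain comes through the step unchanged.

The drawing leaves you with questions. Which way round does the hydride add? The direction of addition was set by the drawing and not found by the calculation, and the direction that puts Cu1 on C4 is not covered here. Is the alkene the only target for the hydride? Whether the hydride would take another group of the molecule first was not examined.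

Now turn to the calculation behind this step. The origin of the energies and geometries is OrbMol v2, which is a neural network potential; it was trained to reproduce ωB97M-V/def2-TZVPD, and geometries and energies carry a correction from a small network, which learned at that level from related steps but from none that leave copper on the end carbon. What spin state applies? All three points were calculated with paired spins, as a singlet.

How does the shape change along the path? Watch the metal and the moving hydrogen. At the outset Cu1-H1 is 1.60 Å, at the top 1.63 Å, and at the outset Cu1-C4 is 2.25 Å, at the top 2.13 Å. C4-H1 comes to 1.62 Å at the top, while C4-C2 moves from 1.35 Å at the outset to 1.42 Å at the top. And at the finish? No bond lengths are quoted for the end, as too few were checked.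

What about the energies? Gas-phase electronic energy is meant, measured from the first minimum. The step requires a climb of 9.8 kcal/mol to the saddle point. A single initial conformer lies behind the barrier. Counted from the start, the final form is 16.7 kcal/mol lower. One last thing to keep in mind as you read these figures: electronic energies hold no zero-point energy, while a hydrogen moves in this step.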